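The bonds that form and break stand in the step itself: `[Au+:2]<-1(<-[C:1](#[C:4]1C)c1cn(c(=O)nc1[NH2:3])[C@@H]1C[C@H](CO)SC1)<-[P:5](C)(c1ccccc1)C>>[Au:2](<-[P:5](C)(c1ccccc1)C)[C:1]1c2cn(c(nc2[NH2+:3][C:4]=1C)=O)[C@@H]1C[C@H](CO)SC1`. By the drawing, C4-N3 forms while Au2-C4 breaks. The step is the attack of an ortho heteroatom on an aryl alkyne bound to gold. At the start Au2 sits side-on on the alkyne C1-C4, whose C1 end carries a six-membered pyrimidinone ring and whose C4 end carries a methyl group. Geometries and energies come from a neural network potential, OrbMol v2. The amino nitrogen N3 sits on the ring carbon next to the one that bears C1. A ring nitrogen of the pyrimidinone carries a saturated five-membered ring with sulfur in it and a hydroxymethyl group on it, and this part reads the same in both drawings. In the starting complex Au2 carries dimethylphenylphosphine. In the end drawing Au2 keeps P5 and holds C1 alone, as a vinyl carbon. There C1 and C4 are joined by a double bond inside a new five-membered ring, built from C1, C4, N3 and the pair of ring carbons that bore C1 and N3, and this ring is fused to the pyrimidinone. C4 keeps its methyl group, and the plus sign of the drawing moves from Au2 to N3. The whole bears one positive charge overall, with no counterion.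

The drawing leaves several matters open. How far apart are C4 and N3 at the saddle point? How much of the hold of Au2 on C4 remains there, and what becomes of its hold on C1? How far has the triple bond C1-C4 stretched by that stage? How does the angle at C1 open, and does the angle at Au2 change? Does Au2-P5 take any part? How much energy does the saddle point cost, and on which side of the start does the end lie?

The geometry gives its answers in turn. At the saddle point C4-N3 is 2.24 Å, after the step 1.53 Å. Au2-C4 moves from 2.29 Å before the step to 2.92 Å in the transition state and to 3.17 Å after the step. Au2-C1 runs from 2.28 Å before the step to 2.10 Å in the transition state and to 2.06 Å after the step. C1-C4 stands at 1.27 Å in the transition state, against 1.23 Å before the step and 1.33 Å after the step. Before the step the angle Au2-C1-C4 is 75°, at the transition state 118°, after the step 137°. The angle P5-Au2-C1 is 162° both at the transition state and after the step. Before the step Au2-P5 is 2.30 Å, at the transition state 2.30 Å, after the step 2.31 Å.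

The energies come next. OrbMol v2 imitates ωB97M-V/def2-TZVPD; a small network trained at this level on like steps corrected the electronic energies. The electronic energies hold no zero-point energy. Barriers count from the starting minimum, in gas-phase electronic energy. The forward step has a 21.4 kcal/mol barrier. The barrier rests on a single starting conformer. The end lies 3.0 kcal/mol above the start. From the end, the same saddle point stands at 18.4 kcal/mol for the reverse step. The earlier and later steps of the cycle were left out.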